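What barrier and what reaction energy do three levels of theory give for the step `COc1ccccc1[C:7]#[C:6][CH2:5][O:2][C:4](OC)=[CH2:3]>>COc1ccccc1[C:7]([CH2:3][C:4](OC)=[O:2])=[C:6]=[CH2:5]`, with all of them taken on one set of optimised structures?

The bond C3-C7 has to be made and the bond O2-C5 has to be broken. In the reactant, C3 is the methylene end of the double bond C3-C4, and C4 carries a methoxy group and O2. O2 links C4 to C5, a methylene carbon, and C5 stands on the triple bond C6-C7. C7 carries the aryl ring with its ortho methoxy group. As drawn, C4-O2 rises to a double bond and C3-C4 drops to a single bond, and C4 ends up in an ester group. C5-C6 rises to a double bond and C6-C7 drops from a triple to a double bond, and C5, C6 and C7 make up the allene. C7 then carries C3 and the aryl ring. The step drawn here, read from left to right, is a propargyl Claisen-type [3,3]-sigmatropic rearrangement to an allene. At the saddle point the reacting atoms C3, C4, O2, C5, C6 and C7 form a ring of six atoms.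

The saddle point and the minima on both sides were optimised at B3LYP-D3(BJ)/def2-SVP, the geometry's own level. M06-2X/6-311+G(d,p) and ωB97M-V/def2-TZVP enter as single points on those structures. Three questions are open. What does going from the geometry's own level to each of the other two do to the barrier? How high is the barrier at each of the three? And what reaction energy does each give?

Unless something else is named, barriers are counted from the reactant at its lowest located minimum and given in electronic energy, in the gas phase, at B3LYP-D3(BJ)/def2-SVP. Start with the shifts. Set against B3LYP-D3(BJ)/def2-SVP, M06-2X/6-311+G(d,p)//B3LYP-D3(BJ)/def2-SVP raises the barrier, counted from the reactant at its lowest located minimum, by 6.2 kcal/mol; both barriers are in electronic energy in the gas phase. The second single-point level carries a shift of its own: set against B3LYP-D3(BJ)/def2-SVP, ωB97M-V/def2-TZVP//B3LYP-D3(BJ)/def2-SVP raises the barrier, counted from the reactant at its lowest located minimum, by 5.3 kcal/mol; both barriers are in electronic energy in the gas phase.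

Now the barriers themselves, beginning from the level of the optimisation. The calculation assigns the step a barrier that comes to 21.4 kcal/mol in electronic energy above the reactant at its lowest located minimum at B3LYP-D3(BJ)/def2-SVP in the gas phase. The first of the single-point levels gives it a barrier that comes to 27.6 kcal/mol in electronic energy above the reactant at its lowest located minimum at M06-2X/6-311+G(d,p)//B3LYP-D3(BJ)/def2-SVP in the gas phase. The second gives it a barrier that comes to 26.7 kcal/mol in electronic energy above the reactant at its lowest located minimum at ωB97M-V/def2-TZVP//B3LYP-D3(BJ)/def2-SVP in the gas phase.

What separates the two ends of the step, reactant and product? The level of the optimisation assigns the step a -38.8 kcal/mol reaction energy in electronic energy between the reactant and the product, each at its lowest located minimum at B3LYP-D3(BJ)/def2-SVP in the gas phase. The first of the single-point levels gives it a -36.4 kcal/mol reaction energy in electronic energy between the reactant and the product, each at its lowest located minimum at M06-2X/6-311+G(d,p)//B3LYP-D3(BJ)/def2-SVP in the gas phase. The second gives it a -38.0 kcal/mol reaction energy in electronic energy between the reactant and the product, each at its lowest located minimum at ωB97M-V/def2-TZVP//B3LYP-D3(BJ)/def2-SVP in the gas phase.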